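`CS[C:5]([O:6][CH2:3][C:4](c1ccccc1)=[CH2:1])=[S:8]`

A: Start with the reactant as drawn. C5 carries a methylthio group, a doubly bonded S8 and O6. O6 is joined to the methylene carbon C3, and C3 to C4, which bears the phenyl group and ends in the methylene carbon C1. The step as drawn is `CS[C:5]([O:6][CH2:3][C:4](c1ccccc1)=[CH2:1])=[S:8]>>CS[C:5](=[O:6])[S:8][CH2:1][C:4](c1ccccc1)=[CH2:3]`.

B: Which bonds change?

A: S8-C1 forms and O6-C3 breaks. C5-O6 rises to a double bond, while S8-C5 drops to a single bond. C3-C4 rises to a double bond, while C4-C1 drops to a single bond. The reacting atoms form a ring of six atoms, and its shape at the saddle point is a boat.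

A: As drawn, from left to right, this step is a concerted [3,3] rearrangement of an O-allylic thiono compound to the S-allylic thiolo compound.

B: What did the blind forecast reason from the structures?

A: The forecaster reasoned that the carbon-oxygen double bond was far stronger than the carbon-sulfur double bond. It expected the single bonds to sulfur and oxygen to differ by less, so the product should lie below the reactant. The methylthio group on C5 should matter little to that balance, and the phenyl group on C4 should stay conjugated on both sides. A large polarizable sulfur end should make the step easier than its all-oxygen or all-carbon counterparts. The boat should cost extra through eclipsing across the forming and breaking bonds.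

B: How high is the barrier, then?

A: First the convention: what follows is electronic energy at ωB97M-V/def2-TZVP on geometries from B3LYP-D3(BJ)/def2-SVP in the gas phase wherever nothing else is named, with each barrier counted from the reactant at its lowest located minimum. The calculation gives a barrier of 29.8 kcal/mol in electronic energy above the reactant at its lowest located minimum at ωB97M-V/def2-TZVP//B3LYP-D3(BJ)/def2-SVP in the gas phase.

A: The blind forecast of 28.0 kcal/mol for the barrier in electronic energy above the reactant at its lowest located minimum at ωB97M-V/def2-TZVP//B3LYP-D3(BJ)/def2-SVP in the gas phase was 1.8 kcal/mol too low, which counts as a hit.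

B: And counted from the minimum at the reactant end of the path?

A: That count comes out as a barrier of 29.8 kcal/mol in electronic energy above the minimum at the reactant end of the path at ωB97M-V/def2-TZVP//B3LYP-D3(BJ)/def2-SVP in the gas phase.

B: What do other levels give on the same geometries?

A: On the geometries optimised at B3LYP-D3(BJ)/def2-SVP, the saddle point's and those of the minima on both sides, the barrier in electronic energy above the reactant at its lowest located minimum in the gas phase comes to 24.6 kcal/mol at B3LYP-D3(BJ)/def2-SVP, 26.1 kcal/mol at B3LYP/6-31G(d), 31.2 kcal/mol at ωB97X-D/def2-SVP and 29.8 kcal/mol at ωB97M-V/def2-TZVP.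

B: Taken one at a time, against the level of the geometries?

A: Going from B3LYP-D3(BJ)/def2-SVP to B3LYP/6-31G(d)//B3LYP-D3(BJ)/def2-SVP, in electronic energy in the gas phase, raises the barrier, counted from the reactant at its lowest located minimum, by 1.5 kcal/mol. Likewise, going from B3LYP-D3(BJ)/def2-SVP to ωB97X-D/def2-SVP//B3LYP-D3(BJ)/def2-SVP, in electronic energy in the gas phase, raises the barrier, counted from the reactant at its lowest located minimum, by 6.6 kcal/mol.

B: Where does the step lead?

A: The path has a reaction energy in electronic energy between the minima at the two ends of the path at ωB97M-V/def2-TZVP//B3LYP-D3(BJ)/def2-SVP in the gas phase that comes to -12.2 kcal/mol. It also has a reaction energy in electronic energy between the minima at the two ends of the path at B3LYP-D3(BJ)/def2-SVP in the gas phase that comes to -10.5 kcal/mol. The calculation adds a reaction energy in electronic energy between the separate, relaxed molecules of the two sides at ωB97M-V/def2-TZVP//B3LYP-D3(BJ)/def2-SVP in the gas phase that comes to -14.8 kcal/mol.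

A: The blind forecast of -14.0 kcal/mol for the reaction energy in electronic energy between the separate, relaxed molecules of the two sides at ωB97M-V/def2-TZVP//B3LYP-D3(BJ)/def2-SVP in the gas phase was 0.8 kcal/mol too high, which counts as a hit.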